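Let us stand at the reactant end of the path, where every bond is still as drawn. You have two molecules in front of you. One is `C[C:4]#[N+:5][O-:9]`: a methyl group on C4, a triple bond from C4 to N5, a positive formal charge on N5, and O9 at the end with a negative formal charge. The other is `O=C1C=C(F)C(=O)[CH:6]=[CH:1]1`: a ring of six atoms that carries two carbonyl groups and two carbon-carbon double bonds. One of these double bonds bears the fluorine. The one that takes part here is C6-C1, with a hydrogen on each carbon.

What does the product look like? It is `C[C:4]1=[N:5][O:9][C@@H:1]2C(=O)C=C(F)C(=O)[C@H:6]12`. Read it atom by atom and you see what has to happen. C4-C6 forms, and O9-C1 forms, so a new ring of five atoms is closed onto the old ring. C4-N5 drops to a double bond. C6-C1 drops to a single bond. C1 and C6 have each become a stereocentre, and they are the two atoms that both rings share.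

That leaves questions which the drawing cannot answer. How high is the climb? Where on the way does the transition state lie? How long are the two new bonds there, and how much bonding is in them? Does the change happen in one go or with a pause in between?

Before you walk along the path with me, two conventions. For this whole discussion, energies are given in electronic energy at B3LYP-D3(BJ)/def2-SVP in the gas phase, unless something else is named, and a barrier is counted from the complex of the two partners. And wherever a bond is weighed, the bond orders are of Wiberg's kind, in the IAO basis.

Now watch the two gaps that are to be closed, the one between C4 and C6 and the one between O9 and C1. In the calculation, 4% into the stretch of the path in which the bonds change, the electronic energy at B3LYP-D3(BJ)/def2-SVP in the gas phase stands at 6.2 kcal/mol above the complex of the two partners; C4-C6 is 2.62 Å long (bond order 0.05), O9-C1 is 2.51 Å long (0.07). Keep those two distances and their bond orders in mind.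

What do you look at next? The same two pairs of atoms, and the energy beside them, at the top of the profile. The reacting atoms form a ring of five atoms there: C4, N5, O9, C1 and C6. On this computed path, 41% into that stretch the energy stands at 13.8 kcal/mol; C4-C6 is 2.16 Å long (bond order 0.32), O9-C1 is 2.20 Å long (0.27). Set these figures beside those of the point before and read off for yourself what each gap has done.

Where does that put the saddle point on the whole way? Judged by how far the bond changes have come, the transition state is early.

And is there a pause anywhere, a stretch in which one new bond is made while the other one waits? According to the computed bond orders, along the path the bonds change in one stage.

Now the height. How much energy do the two molecules need in order to pass? The optimised structures yield a barrier of 13.8 kcal/mol in electronic energy above the complex of the two partners at B3LYP-D3(BJ)/def2-SVP in the gas phase. On the same geometries, the second method arrives at a barrier of 15.6 kcal/mol in electronic energy above the complex of the two partners at ωB97M-V/def2-TZVP//B3LYP-D3(BJ)/def2-SVP in the gas phase.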